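Look at the two molecules with me before any number comes in. The ring compound is `Cl[C:2]1=[CH:8]C[CH:5]=[CH:4]1`: a ring of five carbon atoms with two double bonds, C2-C8 and C4-C5, joined through C2-C4. Where is the chlorine? It sits on C2, an inner carbon of that four-carbon chain. C8 is the chain end next to the chlorine-bearing carbon, and C5 is the other chain end, next to C4, which carries only hydrogen. One methylene group links C8 and C5 and closes the ring. The partner is `N#C[C:6]#[CH:7]`, an alkyne. Its C6 carries the cyano group, and its C7 carries a hydrogen.

Both ends of the chain are different, and both ends of the alkyne are different, so there are two ways to pair them. On path 1, written `Cl[C:2]1=[CH:8]C[CH:5]=[CH:4]1.N#C[C:6]#[CH:7]>>N#C[C:6]1=[CH:7][C@@H:8]2C[C@H:5]1[CH:4]=[C:2]2Cl`, the new bonds are C8-C7 and C5-C6, which gives `N#CC1=C[C@@H]2C[C@H]1C=C2Cl`. On path 2, written `Cl[C:2]1=[CH:8]C[CH:5]=[CH:4]1.N#C[C:6]#[CH:7]>>N#C[C:6]1=[CH:7][C@H:5]2C[C@@H:8]1[C:2](Cl)=[CH:4]2`, the new bonds are C8-C6 and C5-C7, which gives `N#C[C:6]1=[CH:7][C@@H:5]2[CH:4]=[C:2](Cl)[C@H:8]1C2`. What do the two share? In each, the reacting atoms form a ring of six atoms at the transition state, C2-C4 rises to a double bond, C6-C7 drops from a triple to a double bond, and C8-C2 and C4-C5 each drop to a single bond. You can put the fork in words: does the cyano-bearing carbon attach at the chain end away from the chlorine or at the one beside it?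

Three questions are open. How far have the new bonds come at each transition state? How evenly do the two bonds of one path share the change? How high is each barrier?

A word on the yardstick: the bond orders are of Wiberg's kind, in the IAO basis, at B3LYP-D3(BJ)/def2-SVP. Take path 1. Here C8-C7 stands at 43% of its change in bond order at the transition state of path 1, and C5-C6 stands at 19% of its change in bond order. As for the pair, at the transition state of path 1, C5-C6 is less advanced than C8-C7. Now path 2, where C8-C6 stands at 24% of its change in bond order at the transition state of path 2, and C5-C7 stands at 39% of its change in bond order.

How does the average progress look side by side? In the calculation, the mean share of their change in bond order that the two forming bonds have made at the transition state of path 1, 31%, and that at the transition state of path 2, 32%, are about the same. On the position along the way, the transition state is early in both paths. And the evenness of the bond changes? The computed measure says that the synchronicity at the transition state of path 2, 0.76, is larger than that at the transition state of path 1, 0.62.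

Now you need energies, and a convention for them: barriers are counted from the separated molecules; unless something else is named they are given in electronic energy, in the gas phase, at ωB97M-V/def2-TZVP//B3LYP-D3(BJ)/def2-SVP. What does each path come to from that common zero? The calculation finds that the barrier in electronic energy above the separated molecules at ωB97M-V/def2-TZVP//B3LYP-D3(BJ)/def2-SVP in the gas phase on path 1, 16.3 kcal/mol, and that on path 2, 16.8 kcal/mol, are about the same. For the gap itself, the barrier in electronic energy above the separated molecules at ωB97M-V/def2-TZVP//B3LYP-D3(BJ)/def2-SVP in the gas phase of path 2 and that of path 1 lie 0.5 kcal/mol apart, which counts as about the same. What about the two products? For these, the reaction energy in electronic energy between the separate, relaxed molecules of the two sides at ωB97M-V/def2-TZVP//B3LYP-D3(BJ)/def2-SVP in the gas phase on path 1, -39.9 kcal/mol, and that on path 2, -39.6 kcal/mol, are about the same. At the level of the geometries, the barrier in electronic energy above the separated molecules at B3LYP-D3(BJ)/def2-SVP in the gas phase on path 1, 9.9 kcal/mol, is lower than that on path 2, 11.3 kcal/mol. The verdict at the convention named above is that path 1 and path 2 lie too close to name a winner.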